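`C[S:9]Cc1cccc(F)c1.C[CH2:1][Cl:4]`

S9 sits between a methyl group and a benzyl group. The benzyl ring has six carbons and carries a fluorine meta to the side chain. C1 is a methylene carbon; a methyl group sits next to it, and Cl4 is bonded to it. Both partners are drawn neutral. The step as drawn is `C[S:9]Cc1cccc(F)c1.C[CH2:1][Cl:4]>>C[S@+:9](Cc1cccc(F)c1)[CH2:1]C.[Cl-:4]`. The step drawn here, read from left to right, is a bimolecular alkylation of a sulfide by an alkyl halide to a sulfonium salt. On the right, S9 has three carbon neighbours: the methyl group, the benzyl group and the ethyl group built from C1 and its methyl neighbour. S9 there bears a formal positive charge, and Cl4 stands alone as chloride. S9-C1 forms and C1-Cl4 breaks.

The forecaster reasoned that sulfur would attack C1 from the back through a single transition state with no intermediate. The path should then run in one stage. The forecaster judged chloride a mediocre leaving group. It reasoned that the carbon-chlorine bond would have to stretch considerably before sulfur came close. The forecaster concluded that C1-Cl4 would change before S9-C1. The forecaster expected the transition state to be late for the same reason. The forecaster reasoned that the barrier would be raised by that leaving group, and it guessed a figure from the structures alone.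

The bonds to follow along the path are S9-C1 and C1-Cl4. The level is B3LYP-D3(BJ)/ma-def2-SVP (with p functions on hydrogen) in a conductor-like polarizable continuum model of acetonitrile and the energies are given in electronic energy, unless something else is named; a barrier is counted from the complex of the two partners; the geometries were optimised in that medium too. By bond order is meant the Wiberg bond order in the IAO basis. Along the climb, with S9-C1 and C1-Cl4 in view, 26% into the stretch of the path in which the bonds change, the electronic energy at B3LYP-D3(BJ)/ma-def2-SVP (with p functions on hydrogen) in a conductor-like polarizable continuum model of acetonitrile stands at 14.8 kcal/mol above the complex of the two partners; S9-C1 is 2.74 Å long (bond order 0.15), C1-Cl4 is 2.21 Å long (0.67).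

Where does the transition state lie? The transition state lies at 49% of the stretch of the path in which the bonds change. The blind forecast that the transition state would be late does not hold: judged by how far the bond changes have come at the transition state, 50% on average (under 40% early, over 60% late), the transition state is central; the per cent of the stretch says where it lies on the way, which is another measure.

How high is the barrier? One computed value is a barrier in electronic energy above the complex of the two partners at ωB97M-V/def2-TZVP//B3LYP-D3(BJ)/ma-def2-SVP (with p functions on hydrogen) in a conductor-like polarizable continuum model of acetonitrile that comes to 27.3 kcal/mol. The path itself has a barrier in electronic energy above the complex of the two partners at B3LYP-D3(BJ)/ma-def2-SVP (with p functions on hydrogen) in a conductor-like polarizable continuum model of acetonitrile that comes to 18.8 kcal/mol. The blind forecast of 27.0 kcal/mol for the barrier in electronic energy above the complex of the two partners at B3LYP-D3(BJ)/ma-def2-SVP (with p functions on hydrogen) in a conductor-like polarizable continuum model of acetonitrile was 8.2 kcal/mol too high. On the sequence, the blind forecast that C1-Cl4 would change before S9-C1 along the path has the numbers leaning for it: the bond orders on the climb put C1-Cl4 ahead, though the lead is not wide enough on every measure for a firm call.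

Turning to S9, C1 and Cl4 on the far side of the transition state, 97% into the stretch of the path in which the bonds change, the electronic energy at B3LYP-D3(BJ)/ma-def2-SVP (with p functions on hydrogen) in a conductor-like polarizable continuum model of acetonitrile stands at 5.4 kcal/mol above the complex of the two partners; S9-C1 is 1.99 Å long (bond order 0.88), C1-Cl4 is 2.92 Å long (0.04). At 97% of that stretch the path is not yet at its end: the energy there lies 11.3 kcal/mol above the minimum at the product end of the path. The calculation gives a reaction energy in electronic energy between the minima at the two ends of the path at B3LYP-D3(BJ)/ma-def2-SVP (with p functions on hydrogen) in a conductor-like polarizable continuum model of acetonitrile that comes to -5.9 kcal/mol.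

How many stages does the path have? The blind forecast that the path would run in one stage holds: the path runs in one stage.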